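`C[CH:4]=[C:9]=O.FC[CH:7]=[O:2]`

We need C4-C7 and C9-O2 as new bonds, joining C4 of `C[CH:4]=[C:9]=O` to C7 of `[O:2]=[CH:7]CF` and C9 to O2. C4-C9 drops to a single bond, and C7-O2 drops to a single bond. The product `C[C@@H]1C(=O)O[C@H]1CF` is a four-membered ring that carries a methyl group and a fluoromethyl group.

Let us put one saddle point on the board and ask what we mean by its barrier. Which kind of energy do we quote? What happens to the number when we pass from one kind to the next? What happens when we keep the structures and change the method? And what does a continuum around the molecules do?

We need a place to stand. What follows is electronic energy at ωB97M-V/def2-TZVP on geometries from B3LYP-D3(BJ)/def2-SVP in the gas phase wherever nothing else is named, with each barrier counted from the separated molecules. For this saddle point the calculation has a barrier of 22.2 kcal/mol in electronic energy above the separated molecules at ωB97M-V/def2-TZVP//B3LYP-D3(BJ)/def2-SVP in the gas phase.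

That is our bare number, and we now go through the terms one at a time. Zero-point energy is the vibrational energy that a molecule keeps even in its lowest vibrational state. Including it, we arrive at a barrier of 24.2 kcal/mol in electronic energy with zero-point energy above the separated molecules at ωB97M-V/def2-TZVP//B3LYP-D3(BJ)/def2-SVP in the gas phase. The next entry on the board is a barrier of 23.3 kcal/mol in enthalpy above the separated molecules at ωB97M-V/def2-TZVP//B3LYP-D3(BJ)/def2-SVP in the gas phase. Then we write down a barrier of 36.2 kcal/mol in free energy (harmonic, 1 atm) above the separated molecules at ωB97M-V/def2-TZVP//B3LYP-D3(BJ)/def2-SVP in the gas phase. Changing the treatment of the low modes brings us to a barrier of 36.7 kcal/mol in free energy (low modes after Grimme, 1 atm) above the separated molecules at ωB97M-V/def2-TZVP//B3LYP-D3(BJ)/def2-SVP in the gas phase. The standard state is the remaining choice, and changing it gives a barrier of 34.3 kcal/mol in free energy (harmonic, 1 M) above the separated molecules at ωB97M-V/def2-TZVP//B3LYP-D3(BJ)/def2-SVP in the gas phase. With both choices changed, the entry is a barrier of 34.8 kcal/mol in free energy (low modes after Grimme, 1 M) above the separated molecules at ωB97M-V/def2-TZVP//B3LYP-D3(BJ)/def2-SVP in the gas phase.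

Now we go back to the bare number, hold the structures still and change only the method. Keeping the structures of the saddle point and of the minima on both sides as B3LYP-D3(BJ)/def2-SVP gave them, the barrier in electronic energy above the separated molecules in the gas phase is 18.9 kcal/mol at B3LYP-D3(BJ)/def2-SVP, 21.3 kcal/mol at B3LYP-D3(BJ)/def2-TZVP, 24.2 kcal/mol at ωB97X-D/6-311+G(d,p) and 22.2 kcal/mol at ωB97M-V/def2-TZVP. Measured from the geometry's own method, in electronic energy in the gas phase, the change from B3LYP-D3(BJ)/def2-SVP to B3LYP-D3(BJ)/def2-TZVP//B3LYP-D3(BJ)/def2-SVP raises the barrier, counted from the separated molecules, by 2.4 kcal/mol. On the same board, in electronic energy in the gas phase, the change from B3LYP-D3(BJ)/def2-SVP to ωB97X-D/6-311+G(d,p)//B3LYP-D3(BJ)/def2-SVP raises the barrier, counted from the separated molecules, by 5.4 kcal/mol.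

The surrounding medium is the final line of our board. Going from the gas phase to a conductor-like polarizable continuum model of acetonitrile at B3LYP-D3(BJ)/def2-SVP, in electronic energy, moves the barrier, counted from the separated molecules, by 0.5 kcal/mol, which counts as about the same, and going from the gas phase to the SMD (solvation model based on density) continuum model of acetonitrile at B3LYP-D3(BJ)/def2-SVP, in electronic energy, moves the barrier, counted from the separated molecules, by 0.1 kcal/mol, which counts as about the same. In the remaining pair of entries, going from the gas phase to a conductor-like polarizable continuum model of toluene at B3LYP-D3(BJ)/def2-SVP, in electronic energy, moves the barrier, counted from the separated molecules, by 0.3 kcal/mol, which counts as about the same, and going from the gas phase to the SMD (solvation model based on density) continuum model of toluene at B3LYP-D3(BJ)/def2-SVP, in electronic energy, moves the barrier, counted from the separated molecules, by 0.3 kcal/mol, which counts as about the same.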